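What could the forecaster see? The structures, the bonds that change, the level and the medium. What could it not see? Any number from the calculation. I start where it started, with the step as drawn: `C[N+:4](=[CH2:8])[CH2-:9].C/[CH:6]=[CH:2]\C1CCC1>>C[N:4]1[CH2:8][C@@H:6](C)[C@@H:2](C2CCC2)[CH2:9]1`.

The step drawn here, read from left to right, is a 1,3-dipolar cycloaddition of an azomethine ylide to an alkene.

Partner A is `[CH2:8]=[N+:4]([CH2-:9])C`, which bears N4, C8 and C9, and partner B is `C/[CH:6]=[CH:2]\C1CCC1`, which bears C2 and C6.

I read the structures before anything else. N4 carries a methyl group and stands between the two methylene ends, C8 and C9. On the alkene, C6 carries a methyl group and C2 a cyclobutyl group. C8-C6 forms. C9-C2 forms. That makes two new bonds. C6-C2 drops to a single bond, and C8-N4 drops to a single bond. The new ring holds N4, C8, C6, C2 and C9, so the product is a five-membered ring with its methyl group still on N4.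

Now I follow the forecaster's reasoning, one step at a time. The forecaster reasoned that partner A was an unstabilized ylide with only a methyl on nitrogen and hydrogens on its ends. It reasoned that this electron-rich dipole would react readily even with a plain alkene. The forecaster expected a small intrinsic electronic barrier. It expected the loss of freedom in bringing two molecules together to add a real cost in free energy. The two alkyl groups on the alkene should add a further penalty. The forecaster concluded that these costs would set the free energy barrier.

Then the geometry. The forecaster expected a strongly exothermic step, with a transition state early on the path. It expected both forming bonds to be long for that reason. The forecaster reasoned that the two ylide ends were equivalent. It reasoned that any difference would come from the alkene groups. The forecaster judged that the methyl-bearing C6 would be the less hindered end. It expected the bond there to be a little shorter than the bond at C2.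

Now I leave the forecast and go to the calculation. The saddle point is the exo one, and its reacting atoms form a ring of five. The calculation finds a single imaginary frequency of 252i cm-1, and the path runs in one stage.

I fix one convention before the energies: unless something else is named, an energy here is a free energy (low modes after Grimme, 1 atm) at ωB97M-V/def2-TZVP on geometries from B3LYP-D3(BJ)/def2-SVP in the gas phase and a barrier is counted from the separated molecules.

The height of the climb is my next question. Keeping the structures of the saddle point and of the minima on both sides as B3LYP-D3(BJ)/def2-SVP gave them, the barrier in free energy (low modes after Grimme, 1 atm) above the separated molecules in the gas phase is 12.0 kcal/mol at B3LYP-D3(BJ)/def2-SVP, 11.4 kcal/mol at PBE0-D3(BJ)/def2-SVP, 14.8 kcal/mol at ωB97X-D/6-311+G(d,p), 13.3 kcal/mol at ωB97X-D/def2-SVP and 14.9 kcal/mol at ωB97M-V/def2-TZVP. The blind forecast of 21.0 kcal/mol for the barrier in free energy (low modes after Grimme, 1 atm) above the separated molecules at ωB97M-V/def2-TZVP//B3LYP-D3(BJ)/def2-SVP in the gas phase lies 6.1 kcal/mol over the calculated value.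

Beyond the saddle point comes a -52.3 kcal/mol reaction energy between the separate, relaxed molecules of the two sides, in free energy (low modes after Grimme, 1 atm) at ωB97M-V/def2-TZVP//B3LYP-D3(BJ)/def2-SVP in the gas phase.

I turn to the bond at C6. The optimised structure has C8-C6 at 2.51 Å at the transition state. The forecast of 2.22 Å for C8-C6 is 0.29 Å shorter than the calculated value.

Now the bond at C2. The same structure carries C9-C2 at 2.51 Å. The forecast of 2.30 Å for C9-C2 is 0.21 Å shorter than the calculated value.

What does that shape cost each partner? The electronic distortion energy of partner A at B3LYP-D3(BJ)/def2-SVP in the gas phase, 4.9 kcal/mol, and that of partner B, 4.5 kcal/mol, are about the same. Against that cost stands an electronic interaction energy of -12.5 kcal/mol between the two distorted partners at the transition state at B3LYP-D3(BJ)/def2-SVP in the gas phase.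

I need one definition for the last question: bond orders are Wiberg bond orders in the IAO basis, at B3LYP-D3(BJ)/def2-SVP.

How far have the bonds come? The new pair shows C8-C6 with a bond order of 0.23 at the transition state and C9-C2 with a bond order of 0.23. The old bonds of the two partners show C8-N4 with a bond order of 1.34, N4-C9 with a bond order of 1.34 and C6-C2 with a bond order of 1.65. The two forming bonds have made 21% of their change in bond order on average. The blind forecast that the transition state would be early holds: the transition state is early.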